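I start with the bonds in `[CH:5]#[N+:1][CH2-:4].CC(=O)N(C)[CH:8]=[CH2:6]>>CC(=O)N(C)[C@@H:8]1[CH:5]=[N:1][CH2:4][CH2:6]1`. C5-C8 and C4-C6 have to be made. Nothing has to come apart entirely as drawn. C8-C6 drops to a single bond.

Now I place the atoms. In `[CH:5]#[N+:1][CH2-:4]`, C5 is a carbon with one hydrogen at the end of a triple bond to N1. N1 carries the formal plus charge. C4 is a methylene end with the formal minus charge. In `CC(=O)N(C)[CH:8]=[CH2:6]`, C8 carries the amide nitrogen, which also holds a methyl group and an acetyl group. C6 is the bare methylene end of the double bond. C5 joins C8 and C4 joins C6, so a ring closes. I count the atoms of `CC(=O)N(C)[C@@H:8]1[CH:5]=[N:1][CH2:4][CH2:6]1`: C8, C5, N1, C4, C6. That is a five-membered ring. The carbon-nitrogen triple bond appears there as a double bond, and the formal charges are gone.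

The step drawn here, read from left to right, is a 1,3-dipolar cycloaddition of a nitrile ylide to an alkene.

I have one set of geometries to work from. The saddle point and the minima on both sides were optimised at B3LYP-D3(BJ)/def2-SVP, and each other level is a single point on them. So my questions are these. How high is the barrier at the geometry's own level? What does each other level give for this saddle point? What reaction energy goes with each level? How far does each barrier lie from the geometry's own value?

The level is B3LYP-D3(BJ)/def2-SVP in the gas phase, the energies are given in electronic energy and a barrier is counted from the separated molecules, unless something else is named. For the geometry's own level, the calculation has a 6.3 kcal/mol barrier above the separated molecules, in electronic energy at B3LYP-D3(BJ)/def2-SVP in the gas phase. I swap the functional and hold the basis set, and I get a 5.2 kcal/mol barrier above the separated molecules, in electronic energy at PBE0-D3(BJ)/def2-SVP//B3LYP-D3(BJ)/def2-SVP in the gas phase. Then I hold that functional and change the basis set, which gives a 6.3 kcal/mol barrier above the separated molecules, in electronic energy at PBE0-D3(BJ)/def2-TZVP//B3LYP-D3(BJ)/def2-SVP in the gas phase. Two other functionals remain on that basis set. One brings a 9.8 kcal/mol barrier above the separated molecules, in electronic energy at M06-2X/def2-TZVP//B3LYP-D3(BJ)/def2-SVP in the gas phase. The other brings a 9.3 kcal/mol barrier above the separated molecules, in electronic energy at ωB97M-V/def2-TZVP//B3LYP-D3(BJ)/def2-SVP in the gas phase.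

Now the whole step, from the separate reactants to the ring. The geometry's own level has a -64.5 kcal/mol reaction energy between the separate, relaxed molecules of the two sides, in electronic energy at B3LYP-D3(BJ)/def2-SVP in the gas phase. With the functional swapped I get a -74.5 kcal/mol reaction energy between the separate, relaxed molecules of the two sides, in electronic energy at PBE0-D3(BJ)/def2-SVP//B3LYP-D3(BJ)/def2-SVP in the gas phase. With the basis set changed as well, I get a -71.4 kcal/mol reaction energy between the separate, relaxed molecules of the two sides, in electronic energy at PBE0-D3(BJ)/def2-TZVP//B3LYP-D3(BJ)/def2-SVP in the gas phase. The remaining two levels bring a -66.9 kcal/mol reaction energy between the separate, relaxed molecules of the two sides, in electronic energy at M06-2X/def2-TZVP//B3LYP-D3(BJ)/def2-SVP in the gas phase and a -71.0 kcal/mol reaction energy between the separate, relaxed molecules of the two sides, in electronic energy at ωB97M-V/def2-TZVP//B3LYP-D3(BJ)/def2-SVP in the gas phase.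

Back to the barrier, level by level, in the order I used. With the basis set held, with B3LYP-D3(BJ)/def2-SVP as the reference, PBE0-D3(BJ)/def2-SVP//B3LYP-D3(BJ)/def2-SVP gives a barrier, counted from the separated molecules, that is 1.1 kcal/mol lower, in electronic energy in the gas phase. With the basis set changed as well, from B3LYP-D3(BJ)/def2-SVP to PBE0-D3(BJ)/def2-TZVP//B3LYP-D3(BJ)/def2-SVP the barrier, counted from the separated molecules, moves by 0.0 kcal/mol: the two values count as about the same; both barriers are in electronic energy in the gas phase. For the third level, with B3LYP-D3(BJ)/def2-SVP as the reference, M06-2X/def2-TZVP//B3LYP-D3(BJ)/def2-SVP gives a barrier, counted from the separated molecules, that is 3.5 kcal/mol higher, in electronic energy in the gas phase. For the fourth, with B3LYP-D3(BJ)/def2-SVP as the reference, ωB97M-V/def2-TZVP//B3LYP-D3(BJ)/def2-SVP gives a barrier, counted from the separated molecules, that is 3.0 kcal/mol higher, in electronic energy in the gas phase.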